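Shown only the structures `C([N:2]1[C@H](C[C@@H](O)C1)C(=O)N)C1S[C@@H]2[C@@H]([C@H](O)C)C(N2C=1C(=O)O)=O.[CH3:8][Br:4]>>C[C@@H](O)[C@H]1C(=O)N2C(C(=O)O)=C(C[N@+:2]3([CH3:8])C[C@H](O)C[C@@H]3C(N)=O)S[C@H]12.[Br-:4]`, the forecaster reasoned that the ring nitrogen N2 would attack C8 from the backside and expel bromide. The change drawn is a substitution of halide by a tertiary amine. In the drawing, N2-C8 forms and C8-Br4 breaks, which leaves a formal positive charge on N2 and bromide as the anion.

The forecaster reasoned that two neutral molecules would become an ion pair, so the barrier should depend on how well the pair would stabilise the separating charge. The groups around N2 were expected to raise the barrier compared with a simple trialkylamine. The forecaster argued that the carboxamide group on the neighbouring ring carbon would weaken the donor ability of N2 a little. The amide hydrogens were expected to lean toward the departing bromide. The forecaster pictured the large substrate in close contact with the bromomethane as well. The forecaster reasoned that such association would pull the reported barrier down, since the energy would be counted from the separated molecules. The forecaster concluded that this internal stabilisation would be only partly offset by the groups around N2.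

For the geometry, the forecaster expected a strongly stretched C8-Br4 bond and an N2-C8 distance clearly longer than in the finished ammonium ion. The forecaster assumed that contact between the amide hydrogens and the bromide would make the transition state slightly earlier than in the bare case, so it argued against a shorter nitrogen distance.

Energies and structures were obtained with the neural network potential OrbMol v2. For the energies, gas-phase electronic energy is meant, measured from the separated molecules, if nothing else is said. The calculation gives the step a 24.3 kcal/mol barrier. The blind guess of 16.0 kcal/mol for the barrier turned out 8.3 kcal/mol too low. A single starting conformer lies behind the barrier.

Now the two changing bonds, where charges and Wiberg bond orders were computed with GFN2-xTB. The optimised structure shows N2-C8 with a bond order of 0.39 at the transition state and C8-Br4 with a bond order of 0.54.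

The forming bond appears with N2-C8 measuring 1.50 Å at the end of the path and N2-C8 at 1.95 Å in the transition state. The guess of 2.02 Å for N2-C8 proved 0.07 Å too long. The bromomethane contributes C8-Br4 at 1.94 Å in the path's first minimum, set beside C8-Br4 at 2.49 Å at the saddle point. The guess of 2.45 Å for C8-Br4 turned out 0.04 Å too short. The potential was built to copy ωB97M-V in def2-TZVPD.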